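`CN(C)C(=O)c1cccc(-[c:7]2[n:5][s:8][c:9](=O)[o:4]2)c1`

The bonds C7-O4 and S8-C9 are the two that break in this reaction: `CN(C)C(=O)c1cccc(-[c:7]2[n:5][s:8][c:9](=O)[o:4]2)c1>>CN(C)C(=O)c1cccc([C:7]#[N+:5][S-:8])c1.O=[C:9]=[O:4]`. As drawn, from left to right, this step is a loss of carbon dioxide from a 1,3,4-oxathiazol-2-one to a nitrile sulfide.

The reactant is a benzene ring with two substituents in a meta relation. One is the dimethylamide group, attached through its carbonyl carbon. The other is a five-membered heterocycle, attached through C7. Within this heterocycle, C7 is bonded to N5 and O4, N5 to S8, S8 to C9, and C9 to O4. C9 also carries an unlabelled carbonyl oxygen outside the ring.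

The product side holds two separate molecules. One is the nitrile sulfide, in which C7, N5 and S8 form a chain on the benzene ring. It is drawn with a triple bond at C7-N5, a formal positive charge on N5 and a formal negative charge on S8. The other is carbon dioxide, built from C9, O4 and the unlabelled oxygen, with C9 doubly bonded to each oxygen.

No bond on the product side joins two atoms that were unbonded in the reactant. When C7-O4 breaks, O4 has C9 as its one neighbour, and C9-O4 rises to a double bond. When S8-C9 breaks, S8 has N5 as its one neighbour and becomes the terminal atom of the chain. C7 has two neighbours on the product side: N5 and the benzene ring carbon.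

Electronic energies in the gas phase are used throughout; the geometries come from B3LYP-D3(BJ)/def2-SVP and stay the same at both levels; by reaction energy is meant the difference between the separate, relaxed molecules of the two sides. This step's reaction energy is 10.0 kcal/mol at B3LYP/def2-SVP and 15.0 kcal/mol at B3LYP-D3(BJ)/def2-SVP: the reaction energy shifts by +5.0 kcal/mol. Over 261 counted steps of this class, the shift has its median at +4.8 kcal/mol; +4.5 kcal/mol to +5.3 kcal/mol holds eight of ten; among those counted, this step lies inside that span. With a further step of this class in hand, the reaction energy at B3LYP-D3(BJ)/def2-SVP is estimated as the one at B3LYP/def2-SVP plus 4.8 kcal/mol, give or take 0.5 kcal/mol (how far the span above reaches from its median); it is the shift's spread that the margin measures: how near either level comes to the true value is another matter. On this step: 10.0 kcal/mol plus 4.8 kcal/mol gives 14.8 kcal/mol; the calculation at B3LYP-D3(BJ)/def2-SVP has 15.0 kcal/mol; 0.2 kcal/mol apart, inside the margin.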